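`COC[N:4]=[N+:3]=[N-:2].CO[C:9](C)=[CH2:7]`

Two bonds have to be made in this case, N4-C7 and N2-C9, and you can read both off the reaction as drawn: `COC[N:4]=[N+:3]=[N-:2].CO[C:9](C)=[CH2:7]>>COC[N:4]1[N:3]=[N:2][C@:9](C)(OC)[CH2:7]1`. As drawn, from left to right, this step is a 1,3-dipolar cycloaddition of an azide to an alkene.

Take the two partners one at a time. In the azide `COC[N:4]=[N+:3]=[N-:2]` the chain of three nitrogens runs N4, N3, N2, and N4 carries the methoxymethyl group. In the alkene `CO[C:9](C)=[CH2:7]` the double bond joins C7 and C9. What sits on those two carbons? C7 is a methylene end, and C9 carries a methyl group and a methoxy group. Which atoms pair up? The drawing joins N4 to C7 and N2 to C9, so the two ends of the nitrogen chain close onto the two ends of the double bond.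

What else has to give way? Look at the drawn product, `COC[N:4]1[N:3]=[N:2][C@:9](C)(OC)[CH2:7]1`. N4-N3 drops to a single bond. C7-C9 drops to a single bond too. Does any atom leave? No: every atom of both partners is still there in the drawn product. How big is the new ring? It has five atoms. The methoxy group and the methyl group stay on C9, and the methoxymethyl group stays on N4.

So much you can read from the drawing alone. From here on we walk the path from the reactant end toward the product end, and two conventions come along. The setting, unless another is named: electronic energy, B3LYP-D3(BJ)/def2-SVP, the gas phase, with a barrier measured from the complex of the two partners. The bond orders are of Wiberg's kind, in the IAO basis.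

Keep your eye on N4-C7 and N2-C9 as we go. 3% of the way along the stretch of the path in which the bonds change, the electronic energy at B3LYP-D3(BJ)/def2-SVP in the gas phase lies 12.6 kcal/mol above the complex of the two partners; N4-C7 measures 2.49 Å (bond order 0.06), N2-C9 measures 2.61 Å (0.05).

Where does the transition state lie? The transition state is reached at 41% of the stretch of the path in which the bonds change. How high is the barrier there? You get a barrier that comes to 22.0 kcal/mol in electronic energy above the complex of the two partners at B3LYP-D3(BJ)/def2-SVP in the gas phase. Right beside it stands a barrier that comes to 26.8 kcal/mol in electronic energy above the complex of the two partners at ωB97M-V/def2-TZVP//B3LYP-D3(BJ)/def2-SVP in the gas phase. How far have the two forming bonds come at that saddle point? The two forming bonds have made 34% of their change in bond order at the transition state, on average: by that measure (under 40% early, over 60% late) it is early; where it lies on the way, in per cent of the stretch, is another measure. The path runs in one stage.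

Carry on along the path and look again at N4 with C7 and at N2 with C9. 97% of the way along the stretch of the path in which the bonds change, the electronic energy at B3LYP-D3(BJ)/def2-SVP in the gas phase lies 12.6 kcal/mol below the complex of the two partners; N4-C7 measures 1.55 Å (bond order 0.93), N2-C9 measures 1.64 Å (0.86). From the point at 97% of that stretch the energy has 8.5 kcal/mol yet to fall to the minimum at the product end of the path. The calculation gives a reaction energy that comes to -21.1 kcal/mol in electronic energy between the minima at the two ends of the path at B3LYP-D3(BJ)/def2-SVP in the gas phase.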